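Student: If I see only the cyclopropanol `[N:5]#[C:2][C@@H:1]1C[C@@H:4]1[OH:8]` and the open-chain product `N=C=CCC=O`, how high a barrier would I guess, and what would the transition state look like?

Tutor: Let us follow somebody who tried just that. On seeing the structures, the forecaster pictured a single cyclic reorganisation of six atoms. These atoms are H8, O8, C4, C1, C2 and N5. Here is what the drawings alone tell us. C4 carries the hydroxyl group and C1 carries the cyano group, and both belong to the three-membered ring. The ring bond C4-C1 breaks. O8-H8 breaks as well, and N5-H8 forms. O8-C4 rises to a double bond, so an aldehyde appears at one end of the chain. At the other end stands the cumulated unit of C1, C2 and N5.

Now the reasoning toward the barrier. The forecaster reasoned that opening the small ring should make the stretching of the carbon-carbon bond cheaper than in an ordinary chain. It thought that the hydroxyl group was well placed to push into the breaking bond while handing over its hydrogen. Against this, the forecaster judged the cyano nitrogen to be a poor taker of hydrogen. It reasoned that the cumulated product would lie high in energy, so that the driving force should be small. An uncatalysed hydrogen shift through such a ring was expected to need a good thermal push all the same.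

Then the geometry. The forecaster expected the ring bond to be stretched but still not severed at the saddle point, since it thought that the cyano group could take up the electrons only once that bond had lengthened considerably. The hydrogen was expected to sit roughly midway between oxygen and nitrogen. With the breaking of the ring bond under way and the hydrogen in mid-flight, the forecaster concluded that the transition state should be central.

Now to the calculation, beginning with the ring bond. The optimised reactant has a C4-C1 distance of 1.53 Å at the reactant end of the path, and the saddle point shows a C4-C1 distance of 2.04 Å at the transition state. On that distance, the forecast of 2.10 Å for C4-C1 is 0.06 Å longer than the calculated value and counts as a hit.

Next comes the travelling hydrogen. It starts with an O8-H8 distance of 0.97 Å at the reactant end of the path. At the saddle point the computed structure has an O8-H8 distance of 1.28 Å at the transition state and an N5-H8 distance of 1.26 Å. The forecast of 1.35 Å for N5-H8 is 0.09 Å longer than the calculated value and counts as a hit.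

What moves along the reaction coordinate at that point? The structure has a single imaginary frequency of 1292i cm-1. Within this vibration, of the stretching of the three forming and breaking bonds in the imaginary mode, O8-H8 makes up 57%, and of the stretching of the three forming and breaking bonds in the imaginary mode, N5-H8 makes up 42%.

For the energy we need a convention: what follows is electronic energy at ωB97M-V/def2-TZVP on geometries from B3LYP-D3(BJ)/def2-SVP in the gas phase wherever nothing else is named, with each barrier counted from the minimum at the reactant end of the path. The climb from the cyclopropanol comes out as a barrier of 34.5 kcal/mol in electronic energy above the minimum at the reactant end of the path at ωB97M-V/def2-TZVP//B3LYP-D3(BJ)/def2-SVP in the gas phase. As for that height, the blind forecast of 34.0 kcal/mol for the barrier in electronic energy above the minimum at the reactant end of the path at ωB97M-V/def2-TZVP//B3LYP-D3(BJ)/def2-SVP in the gas phase lies 0.5 kcal/mol under the calculated value and counts as a hit.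

One question remains: how far have the bonds come at the top? A word on the measures: charges are IAO charges and bond orders are Wiberg bond orders in the IAO basis, at B3LYP-D3(BJ)/def2-SVP. For the ring bond, C4-C1 has made 61% of its change in bond order at the transition state. For the two bonds to hydrogen, O8-H8 has made 54% of its change in bond order, and N5-H8 has made 51% of its change in bond order. Over all of them, on average the three forming and breaking bonds stand at 55% of their change in bond order. Regarding the place of the saddle point on the path, the blind forecast that the transition state would be central holds: the saddle point is central.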